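I look at what is drawn: `Fc1cccc(/[CH:3]=[CH:1]/[CH2:8][O:5][C:2](C(F)(F)F)=[NH:4])c1>>Fc1cccc([C@@H:3]([NH:4][C:2](C(F)(F)F)=[O:5])[CH:1]=[CH2:8])c1`. C3 carries the fluorophenyl ring and is double-bonded to C1. C8 is a methylene end, joined to C1 on one side and to O5 on the other. C2 carries the trifluoromethyl group, O5 and N4, and N4 holds one hydrogen. So N4, C2, O5, C8, C1 and C3 make one chain, with N4 and C3 at its two ends.

The step drawn here, read from left to right, is a [3,3]-sigmatropic rearrangement of an allylic imidate to an amide (the Overman type).

I read the changes off the two sides. N4-C3 forms. O5-C8 breaks. C2-O5 rises to a double bond and N4-C2 drops to a single bond. C8-C1 rises to a double bond and C1-C3 drops to a single bond. At the transition state the six reacting atoms lie in a ring, a chair.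

Now my questions. How high is this saddle point? How much does that number depend on the kind of energy I quote? Where does the step end?

I fix my terms now: energies are given in electronic energy at ωB97M-V/def2-TZVP//B3LYP-D3(BJ)/def2-SVP in the gas phase and a barrier is counted from the reactant at its lowest located minimum, unless something else is named. I take the bare electronic energy. The calculation finds a barrier that comes to 36.3 kcal/mol above the reactant at its lowest located minimum, in electronic energy at ωB97M-V/def2-TZVP//B3LYP-D3(BJ)/def2-SVP in the gas phase. That is my starting number.

Next term. Zero-point energy is the vibrational energy a molecule keeps even in its lowest vibrational state. I put it in and get a barrier that comes to 34.9 kcal/mol above the reactant at its lowest located minimum, in electronic energy with zero-point energy at ωB97M-V/def2-TZVP//B3LYP-D3(BJ)/def2-SVP in the gas phase. Going from electronic energy to electronic energy with zero-point energy at B3LYP-D3(BJ)/def2-SVP in the gas phase lowers the barrier, counted from the reactant at its lowest located minimum, by 1.4 kcal/mol.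

I move on to enthalpy. Here I have a barrier that comes to 34.5 kcal/mol above the reactant at its lowest located minimum, in enthalpy at ωB97M-V/def2-TZVP//B3LYP-D3(BJ)/def2-SVP in the gas phase. Going from electronic energy to enthalpy at B3LYP-D3(BJ)/def2-SVP in the gas phase lowers the barrier, counted from the reactant at its lowest located minimum, by 1.8 kcal/mol.

One term further, the same saddle point stands at a barrier that comes to 36.4 kcal/mol above the reactant at its lowest located minimum, in free energy (harmonic, 1 atm) at ωB97M-V/def2-TZVP//B3LYP-D3(BJ)/def2-SVP in the gas phase. Going from electronic energy to free energy (harmonic, 1 atm) at B3LYP-D3(BJ)/def2-SVP in the gas phase moves the barrier, counted from the reactant at its lowest located minimum, by 0.1 kcal/mol: the two values count as about the same. I change the standard state and keep the harmonic modes, and I have a barrier that comes to 36.4 kcal/mol above the reactant at its lowest located minimum, in free energy (harmonic, 1 M) at ωB97M-V/def2-TZVP//B3LYP-D3(BJ)/def2-SVP in the gas phase.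

I switch to the low-mode treatment. That leaves a barrier that comes to 35.9 kcal/mol above the reactant at its lowest located minimum, in free energy (low modes after Grimme, 1 atm) at ωB97M-V/def2-TZVP//B3LYP-D3(BJ)/def2-SVP in the gas phase. I change the standard state again and land on a barrier that comes to 35.9 kcal/mol above the reactant at its lowest located minimum, in free energy (low modes after Grimme, 1 M) at ωB97M-V/def2-TZVP//B3LYP-D3(BJ)/def2-SVP in the gas phase. Going from electronic energy to free energy (low modes after Grimme, 1 M) at B3LYP-D3(BJ)/def2-SVP in the gas phase moves the barrier, counted from the reactant at its lowest located minimum, by 0.4 kcal/mol: the two values count as about the same.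

Now the end of the path. The step has a -18.7 kcal/mol reaction energy between the minima at the two ends of the path, in electronic energy at ωB97M-V/def2-TZVP//B3LYP-D3(BJ)/def2-SVP in the gas phase. The step shows a -19.0 kcal/mol reaction energy between the minima at the two ends of the path, in electronic energy at B3LYP-D3(BJ)/def2-SVP in the gas phase.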